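`FC(F)(F)[C:7]#[N+:5][S-:4].CS(=O)(=O)[C:6]#[N:2]>>CS(=O)(=O)[c:6]1[s:4][n:5][c:7](C(F)(F)F)[n:2]1`

`[CH:7]#[N+:5][S-:4].CS(=O)(=O)[C:6]#[N:2]>>CS(=O)(=O)[c:6]1[s:4][n:5][cH:7][n:2]1`

Taken from left to right as drawn, the one reaction is a 1,3-dipolar cycloaddition of a nitrile sulfide to a cyano group and so is the other.

The single change between the two reactions is the group on C7: a trifluoromethyl group in the trifluoromethyl member, a hydrogen atom in the hydrogen member. Each left-hand side holds two molecules. One is a nitrile sulfide, the open chain C7, N5, S4, with a triple bond between C7 and N5, a positive formal charge on N5 and a negative formal charge on S4. The other, identical in both members, is methanesulfonyl cyanide, whose cyano group, C6 triple-bonded to N2, stands on the sulfur of the methylsulfonyl group. Each right-hand side is one molecule with a five-membered thiadiazole ring and no formal charges. The ring runs from S4 through N5, C7, N2 and C6 back to S4, and the methylsulfonyl group stands on C6. C7-N2 and S4-C6 are the two new bonds in both members. The triple bonds between C7 and N5 and between N2 and C6 on the left-hand side are ring bonds on the right-hand side. The changed group sits directly on C7 on both sides, on an atom whose bonds change: at the end of the open chain on the left, and between N5 and N2 in the ring on the right.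

Structures are not part of the comparison: reactants and products are those of B3LYP-D3(BJ)/def2-SVP, and so are the harmonic frequencies; neither the level nor the medium changes: each number is a reaction energy at B3LYP-D3(BJ)/def2-SVP in the gas phase; two reaction energies within 1.0 kcal/mol of each other are too close to call; otherwise the more negative one is named as the lower; right-hand side less left-hand side, taken between the separate, relaxed molecules of the two sides: that is either member's reaction energy; the conditions behind a free energy are an ideal gas at 1 atm for each molecule, and 298.15 K; a product that is one molecule has less free motion than the two reactants had, and only the free energy counts that loss of entropy. The reaction energies in electronic energy are -67.6 kcal/mol (the trifluoromethyl member) and -64.4 kcal/mol (the hydrogen member); the two differ by 3.2 kcal/mol, with the trifluoromethyl member the lower. In free energy, -50.4 kcal/mol is computed as the reaction energy of the trifluoromethyl member, -47.8 kcal/mol as that of the hydrogen member; the two differ by 2.6 kcal/mol, with the trifluoromethyl member the lower. The difference, the hydrogen member's reaction energy less the trifluoromethyl member's, is what a formal exchange would cost or give: the hydrogen member's reaction forwards together with the trifluoromethyl member's backwards. From electronic energy to free energy, +17.2 kcal/mol is the shift of the trifluoromethyl member's reaction energy and +16.6 kcal/mol that of the hydrogen member's; the difference reads +3.2 kcal/mol in electronic energy and +2.6 kcal/mol in free energy and so changes by 0.6 kcal/mol. For 40 pairs from 30 reactions of the class, a pair's difference changes by a median of 0.5 kcal/mol, against 16.8 kcal/mol for a reaction energy alone, both as sizes; in eight pairs out of ten the change is 0.7 kcal/mol or less; for the 32 pairs that can be ranked in electronic energy, the ranking in free energy is the same in 29, reversed in none and too close to call in 3; this pair was itself counted. On a further pair from this class, take the difference as it stands in electronic energy and use that value in free energy: eight pairs out of ten stay within 0.7 kcal/mol; of the 32 ranked pairs the ranking survives in 29; single reaction energies are shifted at least twice as much, 16.8 kcal/mol against 0.5 kcal/mol in the median; agreement between the two settings is counted; the accuracy of the harmonic treatment is a separate matter. Carried over unchanged, this pair's difference would be off by 0.6 kcal/mol, within the 0.7 kcal/mol allowed; the ranking is the same both times: the trifluoromethyl member lies lower in electronic energy and in free energy.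

How often such an estimate holds was counted on some computed cases of the class; for further cases it may hold less often.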